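`Clc1ccc([C:7]#[N+:6][S-:4])cc1.c1coc([C:9]#[CH:3])n1`

On the left of the drawn reaction, C7 carries the para-chlorophenyl ring and is triple-bonded to N6, which bears a formal positive charge. N6 is joined to S4, which bears a formal negative charge. The partner is a terminal alkyne: C9 carries the oxazole ring, attached through the ring carbon that stands between oxygen and nitrogen, and C3 carries a single hydrogen. The reaction as drawn is `Clc1ccc([C:7]#[N+:6][S-:4])cc1.c1coc([C:9]#[CH:3])n1>>Clc1ccc(-[c:7]2[n:6][s:4][cH:3][c:9]2-c2ncco2)cc1`. The step drawn here, read from left to right, is a 1,3-dipolar cycloaddition of a nitrile sulfide to an alkyne. C7-C9 and S4-C3 are the new bonds. The product carries a five-membered isothiazole ring, with its two aryl groups on adjacent ring atoms.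

From these structures one would expect an easy addition. The forecaster reasoned that a nitrile sulfide is a high-energy, short-lived dipole and that its cycloaddition should be facile. It expected the conjugating oxazole to narrow the orbital gap further and the chlorophenyl group to have a mild effect. The forecaster judged that the reaction energy should be strongly negative. It reasoned that two pi bonds would be traded for two sigma bonds. It expected the unstable dipole to be consumed and an aromatic isothiazole conjugated to two aryl rings to form.

Barriers are counted from the separated molecules; unless something else is named they are given in electronic energy, in the gas phase, at ωB97M-V/def2-TZVP//B3LYP-D3(BJ)/def2-SVP. The saddle point stands at a 6.7 kcal/mol barrier in electronic energy above the separated molecules at ωB97M-V/def2-TZVP//B3LYP-D3(BJ)/def2-SVP in the gas phase. The blind forecast of 13.0 kcal/mol for the barrier in electronic energy above the separated molecules at ωB97M-V/def2-TZVP//B3LYP-D3(BJ)/def2-SVP in the gas phase came out 6.3 kcal/mol too high.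

The ladder of energies starts from this bare value. Its next rung is a 7.1 kcal/mol barrier in electronic energy with zero-point energy above the separated molecules at ωB97M-V/def2-TZVP//B3LYP-D3(BJ)/def2-SVP in the gas phase. Then comes a 6.9 kcal/mol barrier in enthalpy above the separated molecules at ωB97M-V/def2-TZVP//B3LYP-D3(BJ)/def2-SVP in the gas phase. The harmonic treatment at the standard pressure yields a 19.2 kcal/mol barrier in free energy (harmonic, 1 atm) above the separated molecules at ωB97M-V/def2-TZVP//B3LYP-D3(BJ)/def2-SVP in the gas phase.

The treatment of low modes after Grimme gives each vibration an entropy between that of a harmonic oscillator and that of a free rotor, closer to the rotor the softer the vibration, while zero-point energy and enthalpy stay harmonic. With it the calculation reports a 20.4 kcal/mol barrier in free energy (low modes after Grimme, 1 atm) above the separated molecules at ωB97M-V/def2-TZVP//B3LYP-D3(BJ)/def2-SVP in the gas phase. The standard state comes next: the harmonic treatment has a 17.3 kcal/mol barrier in free energy (harmonic, 1 M) above the separated molecules at ωB97M-V/def2-TZVP//B3LYP-D3(BJ)/def2-SVP in the gas phase. The treatment after Grimme has an 18.6 kcal/mol barrier in free energy (low modes after Grimme, 1 M) above the separated molecules at ωB97M-V/def2-TZVP//B3LYP-D3(BJ)/def2-SVP in the gas phase.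

The same saddle point also has a 15.5 kcal/mol barrier in electronic energy above the complex of the two partners at ωB97M-V/def2-TZVP//B3LYP-D3(BJ)/def2-SVP in the gas phase. Beside it stands a 16.7 kcal/mol barrier in free energy (harmonic, 1 M) above the complex of the two partners at ωB97M-V/def2-TZVP//B3LYP-D3(BJ)/def2-SVP in the gas phase.

The step now reaches its end. The path shows a reaction energy of -80.6 kcal/mol in electronic energy between the minima at the two ends of the path at ωB97M-V/def2-TZVP//B3LYP-D3(BJ)/def2-SVP in the gas phase. It also carries a reaction energy of -70.7 kcal/mol in electronic energy between the minima at the two ends of the path at B3LYP-D3(BJ)/def2-SVP in the gas phase. The two sides have a reaction energy of -89.4 kcal/mol in electronic energy between the separate, relaxed molecules of the two sides at ωB97M-V/def2-TZVP//B3LYP-D3(BJ)/def2-SVP in the gas phase. The blind forecast of -62.0 kcal/mol for the reaction energy in electronic energy between the separate, relaxed molecules of the two sides at ωB97M-V/def2-TZVP//B3LYP-D3(BJ)/def2-SVP in the gas phase came out 27.4 kcal/mol too high.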